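A saturated five-membered carbon ring carries, on one ring carbon, both a methyl group and a selenium atom. That selenium bears a second methyl group and a doubly bonded oxygen, and it is drawn with a defined configuration. With its labels, the reaction is drawn as `C[Se@@:4](=[O:9])[C:2]1([CH3:3])CCCC1>>C[Se:4][OH:9].C1CC[C:2](=[CH2:3])C1`.

As drawn, from left to right, this step is a selenoxide syn elimination.

The ring carbon that holds selenium is C2. It carries no hydrogen: its four neighbours are Se4, the methyl carbon C3 and two ring methylene carbons. Those two ring carbons bear hydrogens of their own, but the hydrogen that changes partners as drawn is H3, on C3. Selenium, Se4, has three neighbours: C2, O9 and its own methyl group. Read along the bonds, the reacting atoms form a chain: O9, Se4, C2, C3, H3. The two ends of that chain, O9 and H3, are the atoms that become bonded.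

The H3-O9 bond forms. The H3-C3 bond breaks. The C2-Se4 bond breaks, and this separates the selenium part from the ring part. The C3-C2 bond rises to a double bond. The selenium-oxygen link, drawn double on the left, is drawn single on the right. The methyl group on selenium and the ring carbons beyond C2 keep their bonds as drawn, and every species is drawn without formal charge.

One molecule goes in and two come out. One is a selenenic acid, with O9 now a hydroxyl group on Se4. The other is methylenecyclopentane, whose intact ring now bears C3 as a methylene end on C2.

In this class one molecule passes through the saddle point; level, geometries and harmonic frequencies: B3LYP-D3(BJ)/def2-SVP; an ideal gas, 298.15 K, 1 atm; barriers count from the reactant at its lowest located minimum.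

From electronic to Gibbs free energy a barrier adds three changes: zero-point energy, thermal enthalpy, and entropy times minus the temperature.

This reaction's barrier: 17.1 kcal/mol in electronic energy, 14.3 kcal/mol in free energy; the correction is -2.8 kcal/mol.

Four in five of 69 counted reactions of the class show a correction from -4.3 kcal/mol to -3.0 kcal/mol, median -3.6 kcal/mol; here it lies over that range.

For a further reaction of the class: its electronic barrier less 3.6 kcal/mol, margin 0.7 kcal/mol: enough in at least four of five counted reactions.

17.1 kcal/mol less 3.6 kcal/mol leaves 13.5 kcal/mol; computed: 14.3 kcal/mol; the gap, 0.8 kcal/mol, lies outside the margin. On the same geometries the more reliable ωB97M-V/def2-TZVP gives this step an electronic barrier of 25.5 kcal/mol.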